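`[CH:7]#[N+:3][CH2-:8].CC(C)(C)C[C:2]#[CH:9]>>CC(C)(C)C[C:2]1=[CH:9][CH2:8][N:3]=[CH:7]1`

`[CH:7]#[N+:3][CH2-:8].c1ccc(CC[C:2]#[CH:9])cc1>>c1ccc(CC[C:2]2=[CH:9][CH2:8][N:3]=[CH:7]2)cc1`

Read from left to right, both reactions drawn here are of one class: each is a 1,3-dipolar cycloaddition of a nitrile ylide to an alkyne.

Same in both: the nitrile ylide `[CH:7]#[N+:3][CH2-:8]`, a three-atom chain. C7 bears one hydrogen and is triply bonded to N3, which has a formal positive charge; C8 is a methylene end with a formal negative charge. Also the same: the partner is a terminal alkyne, with C9 as the end carbon bearing one hydrogen and C2 as the inner carbon. Two bonds form, C7-C2 and C8-C9, and no bond breaks as drawn. C2-C9 is drawn triple in the alkyne and double in the product. The carbon-nitrogen triple bond of the ylide is drawn double in the product. The ring that closes has five atoms: C2, C9, C8, N3 and C7.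

The one changed group is on the chain at C2, which starts with a methylene in both reactions. In the tert-butyl member, that methylene carries a tert-butyl group. In the benzyl member, it carries a benzyl group, which is a second methylene bearing a benzene ring. Either way, the group sits two bonds from C2, on the atom next to a reacting atom, and is itself on no reacting atom. The products are `CC(C)(C)C[C:2]1=[CH:9][CH2:8][N:3]=[CH:7]1` and `[CH:7]1=[N:3][CH2:8][CH:9]=[C:2]1CCc1ccccc1`, each a five-membered ring holding one nitrogen, with the chain on C2.

The kind of energy and the level stay the same throughout: electronic energy, at B3LYP-D3(BJ)/def2-SVP; the two barriers have one kind of zero: the separated molecules; both media are asked on one set of geometries, optimised in the gas phase; two barriers that lie 1.0 kcal/mol or less apart count as too close to call.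

In the gas phase, the tert-butyl member has a barrier of 7.7 kcal/mol and the benzyl member one of 5.4 kcal/mol; between the two lies a gap of 2.3 kcal/mol, the benzyl member being the lower.

The barriers in a conductor-like polarizable continuum model of acetonitrile are 10.2 kcal/mol for the tert-butyl member and 8.7 kcal/mol for the benzyl member: the benzyl member has the lower one, by 1.5 kcal/mol.

The tert-butyl member's barrier moves by +2.5 kcal/mol from the gas phase to the conductor-like model of acetonitrile, the benzyl member's by +3.3 kcal/mol; the gap between the two, counted as the benzyl member's barrier less the tert-butyl member's, changes from -2.3 kcal/mol to -1.5 kcal/mol, by 0.8 kcal/mol.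

Across 136 counted pairs of 153 reactions in this class, the median size of a barrier's move is 1.8 kcal/mol, that of a gap's move 0.5 kcal/mol; 0.9 kcal/mol or less holds for eight of ten gaps; of the 99 pairs whose gap is called in the gas phase, the order is kept in the conductor-like model of acetonitrile by 89, turned round by none and too close to call for 10; the count holds this pair too.

If a further pair of this class is in question, the estimate of the gap in the conductor-like model of acetonitrile is the gap in the gas phase, to within 0.9 kcal/mol in eight cases of ten; the barriers themselves move at least twice as far: 1.8 kcal/mol in the median against 0.5 kcal/mol; how true the continuum model is lies outside these numbers.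

Here the gap moves by 0.8 kcal/mol and so lies within the 0.9 kcal/mol that eight of ten keep; the pair's order holds: the benzyl member has the lower barrier in the gas phase and in the conductor-like model of acetonitrile.

How often such an estimate holds was counted on some computed cases of the class; for further cases it may hold less often.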